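How high is the barrier when this ring of three oxygens and two carbons breaks apart, and what does it give?

The groups on the reacting atoms can be read straight off the drawing: `CCC[C@@H:2]1[O:3][O:9][O:5][CH2:6]1>>[O+:5]([O-:9])=[CH2:6].CCC[CH:2]=[O:3]`. C2 carries a propyl chain and one hydrogen, and C6 is a methylene end with two hydrogens. The step drawn here, read from left to right, is a cycloreversion of a primary ozonide to a carbonyl oxide and a carbonyl compound.

The reactant, `CCC[C@H:2]1[CH2:6][O:5][O:9][O:3]1`, is a ring of five atoms: C2, O3, O9, O5 and C6, in that order around the ring, with C6 joined back to C2. All five ring bonds are single as drawn. The three oxygens stand in an unbroken row, with O3 on C2, O5 on C6, and O9 between them, bonded to its two oxygen neighbours alone. C2 is a stereocentre, with the propyl chain, the hydrogen, O3 and C6 as its four different neighbours. The propyl chain lies outside the ring, and none of its bonds is among those that change.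

Two bonds of the ring break: C6-C2, the one carbon-carbon bond of the ring, and O9-O3, one of the two oxygen-oxygen bonds. This cuts the ring into two fragments, one holding C2 and O3, the other holding C6, O5 and O9. No bond forms between atoms that were apart in the reactant. C6-O5 rises to a double bond, and O3-C2 rises to a double bond.

The carbonyl oxide `[CH2:6]=[O+:5][O-:9]` has a formal positive charge on O5 and a formal negative charge on O9, now the end atom of its chain. In the carbonyl compound `CCC[CH:2]=[O:3]`, C2 is the carbonyl carbon, and its stereocentre is gone.

Counted from the reactant at its lowest located minimum; in this class one molecule passes through the saddle point; all at B3LYP-D3(BJ)/def2-SVP in the gas phase, the geometries and harmonic frequencies too. Vibrations keep half a quantum each even at absolute zero: the zero-point energy; its change on the way to the saddle point goes into the barrier. A correction of -2.1 kcal/mol leads from 19.0 kcal/mol in electronic energy to 16.9 kcal/mol with zero-point energy. 32 reactions counted for the class: a median correction of -2.0 kcal/mol, four in five between -2.3 kcal/mol and -1.8 kcal/mol. Among these reactions a correction of -2.0 kcal/mol brought the electronic barrier to the one with zero-point energy, within a margin of 0.3 kcal/mol, in at least four cases in five. For this reaction the median correction gives 17.0 kcal/mol, the computed barrier 16.9 kcal/mol: a gap of 0.1 kcal/mol, inside the margin.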